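Start with the groups on and next to the reacting atoms in the step as drawn: `[BH3-:4][NH3+:1].COC[C:7](c1ccoc1)=[O:2]>>[BH2:4][NH2:1].COC[C@H:7](c1ccoc1)[OH:2]`. The step drawn here, read from left to right, is a transfer of two hydrogens from an amine borane to a carbonyl group. What do you see on the left? The amine borane `[BH3-:4][NH3+:1]` has boron B4 joined to nitrogen N1, with a formal negative charge on B4 and a formal positive charge on N1. Among the hydrogens on B4 you find H4, and among those on N1 you find H1. Its partner is the ketone `COC[C:7](=[O:2])c1ccoc1`. On the carbonyl carbon C7 sit a methoxymethyl group and a five-membered furan ring, joined through a ring carbon one atom removed from the ring oxygen. O2 is the carbonyl oxygen, double-bonded to C7. And on the right? The boron-nitrogen product `[BH2:4][NH2:1]` carries two hydrogens on B4 and two on N1, and you find no formal charge on either atom. The other product is the alcohol `COC[C@@H:7]([OH:2])c1ccoc1`, with its hydroxyl group on C7. Which bonds are new on the product side? H4-C7 and H1-O2. Which are gone? B4-H4 and H1-N1. C7-O2 drops to a single bond. C7 now bears four different groups, and the drawing gives it as one of its two mirror forms. Both reaction energies are taken between the separate, relaxed molecules of the two sides, the reactant side's energy being taken off the product side's; the class is one in which two molecules become two others; geometries, harmonic frequencies and energies are all computed at B3LYP-D3(BJ)/def2-SVP in the gas phase. This step's reaction energy: -16.3 kcal/mol in electronic energy, -15.2 kcal/mol with zero-point energy; the correction is +1.1 kcal/mol. Zero-point energy is what vibrations hold even at absolute zero: the correction is the product side's zero-point energy less the reactant side's. Across all classes, over 2,071 computed steps in which two molecules become two others (none larger than 23 non-hydrogen atoms), the corrections centre on a median of +1.2 kcal/mol, with four in five between -0.2 kcal/mol and +1.8 kcal/mol; a step of an unknown class can go by this: add 1.2 kcal/mol to its electronic reaction energy, give or take 1.4 kcal/mol. A step run backwards has the opposite correction, though, so that estimate holds only for steps like those counted. In this class by itself 296 steps are counted: a median correction of +1.7 kcal/mol, with four in five from +1.1 kcal/mol to +2.2 kcal/mol; the step told here stands at the lower end of that range. To estimate the reaction energy with zero-point energy of a further step of this class, add 1.7 kcal/mol to its electronic reaction energy and allow 0.6 kcal/mol, that range's farthest reach from its median; the two margins come from how far the corrections scatter; the error of the level itself is in neither. On this step, by the count of molecules alone, -16.3 kcal/mol plus 1.2 kcal/mol gives -15.1 kcal/mol, 0.1 kcal/mol from the computed -15.2 kcal/mol: inside the count's margin of 1.4 kcal/mol. The class's rule, worked likewise: -16.3 kcal/mol plus 1.7 kcal/mol gives -14.6 kcal/mol, 0.6 kcal/mol from the computed -15.2 kcal/mol, inside the class's margin of 0.6 kcal/mol; of the two the rule by the count of molecules lands nearer.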